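Two bonds concern us on this board, in `C[S:3]C.C1CC1[CH2:5][F:7]>>C[S+:3](C)[CH2:5]C1CC1.[F-:7]`: S3-C5 forms and C5-F7 breaks. C5 is the atom that both bonds share. On the left, S3 is the sulfur of `C[S:3]C` and carries two methyl groups. C5 is the methylene carbon of `[F:7][CH2:5]C1CC1`, joined to the three-membered ring and to F7. On the right, S3 carries three carbons and a formal positive charge, while F7 stands alone with a formal negative charge. The ring and the two methyl groups come through the drawing unchanged, and two neutral molecules have become a pair of ions.

The step drawn here, read from left to right, is a bimolecular alkylation of a sulfide by an alkyl halide to a sulfonium salt.

Now, what do we mean when we write down "the barrier" for this step? How high is the saddle point, and high above what? Do we count from the two molecules far apart, or from the pair once they have met? And what becomes of the number when we keep the structures and change the method?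

We need a convention on the board: barriers are counted from the separated molecules; unless something else is named they are given in electronic energy, in a conductor-like polarizable continuum model of acetonitrile, at ωB97M-V/def2-TZVP//B3LYP-D3(BJ)/ma-def2-SVP (with p functions on hydrogen); the geometries were optimised in that medium too. On that count the calculation gives a 34.2 kcal/mol barrier in electronic energy above the separated molecules at ωB97M-V/def2-TZVP//B3LYP-D3(BJ)/ma-def2-SVP (with p functions on hydrogen) in a conductor-like polarizable continuum model of acetonitrile.

The two partners also form a complex, and that minimum at the reactant end of the path is a starting point of its own. Counted from there, the same saddle point carries a 36.6 kcal/mol barrier in electronic energy above the complex of the two partners at ωB97M-V/def2-TZVP//B3LYP-D3(BJ)/ma-def2-SVP (with p functions on hydrogen) in a conductor-like polarizable continuum model of acetonitrile.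

Let us turn to the method, with the structures left as they are. What does each functional and basis set make of them? With the saddle point and the minima on both sides kept as optimised at B3LYP-D3(BJ)/ma-def2-SVP (with p functions on hydrogen), the barrier in electronic energy above the separated molecules in a conductor-like polarizable continuum model of acetonitrile comes to 25.1 kcal/mol at B3LYP-D3(BJ)/ma-def2-SVP (with p functions on hydrogen), 27.5 kcal/mol at B3LYP-D3(BJ)/def2-TZVP, 36.3 kcal/mol at M06-2X/def2-TZVP, 34.4 kcal/mol at ωB97X-D/def2-TZVP and 34.2 kcal/mol at ωB97M-V/def2-TZVP.

Where does the step lead? The path ends at the minimum that holds the sulfonium ion and the anion.

The calculation has a reaction energy in electronic energy between the minima at the two ends of the path at ωB97M-V/def2-TZVP//B3LYP-D3(BJ)/ma-def2-SVP (with p functions on hydrogen) in a conductor-like polarizable continuum model of acetonitrile that comes to 11.0 kcal/mol.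

The geometries carry a reaction energy in electronic energy between the minima at the two ends of the path at B3LYP-D3(BJ)/ma-def2-SVP (with p functions on hydrogen) in a conductor-like polarizable continuum model of acetonitrile that comes to 7.5 kcal/mol.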